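How high is the barrier for this step, and what does its transition state look like?

Let us begin with what the forecaster could see, and what it could not. It had the structures, the list of bonds that change, the level of theory and the medium. It had no energy, no length and no bond order from the calculation. So look first at what it looked at. The reaction as drawn is `[H]/[C-:1]=[O+:5]\[H].CNC(C)(C)[CH2:9]C>>CNC(C)(C)[CH:9](C)[CH2:1][OH:5]`. Partner A is `[H]/[C-:1]=[O+:5]\[H]`, which bears C1 and O5, and partner B is `C[CH2:9]C(C)(C)NC`, which bears H9 and C9.

Read the atoms one at a time. C1 carries O5 and one hydrogen, and the drawing gives C1 a negative formal charge and O5 a positive one. C9 is a methylene carbon: it bears H9, a second hydrogen and a methyl group, and it is joined to a carbon that holds two methyl groups and the methylamino nitrogen. Across the arrow, C1-H9 forms, C9-C1 forms and C9-H9 breaks, while C1-O5 drops to a single bond. In the drawn product, C1 is a methylene carbon bearing the hydroxyl group, and C9 keeps one hydrogen.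

The forecaster reasoned that C1 is a carbene carbon that would insert into the C9-H9 bond in one motion. It thought that donation from O5 would make C1 much less electrophilic, so a real barrier should appear. The forecaster reasoned that the alkyl branches around C9 would weaken C9-H9 and support positive character at C9. The forecaster judged that these two pulls would have to be weighed against each other to reach a height for the barrier. The forecaster argued that turning a carbene and a carbon-hydrogen bond into two strong single bonds should release a great deal of energy, so the transition state should be early. The forecaster pictured H9 already on its way to C1 at the saddle point, with C9-H9 stretched and C9-C1 still long. It expected the carbon-carbon bond to form mostly past the saddle point.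

Now we can take the calculation one question at a time, beginning with the height. What follows is electronic energy at ωB97M-V/def2-TZVP on geometries from B3LYP-D3(BJ)/def2-SVP in the gas phase wherever nothing else is named, with each barrier counted from the separated molecules. The barrier in electronic energy above the separated molecules in the gas phase, always with the saddle point and the minima on both sides as optimised at B3LYP-D3(BJ)/def2-SVP, comes to 5.1 kcal/mol at B3LYP-D3(BJ)/def2-SVP, 14.0 kcal/mol at M06-2X/def2-TZVP and 15.1 kcal/mol at ωB97M-V/def2-TZVP. The blind forecast of 18.0 kcal/mol for the barrier in electronic energy above the separated molecules at ωB97M-V/def2-TZVP//B3LYP-D3(BJ)/def2-SVP in the gas phase came out 2.9 kcal/mol too high.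

Next, look at how the cost divides between the two partners. The electronic distortion energy of partner A at B3LYP-D3(BJ)/def2-SVP in the gas phase, 6.8 kcal/mol, is smaller than that of partner B, 26.4 kcal/mol. The 6.8 kcal/mol of electronic energy to distort partner A, the 26.4 kcal/mol of electronic energy to distort partner B and the electronic interaction energy of -28.1 kcal/mol between them add up to the barrier of 5.1 kcal/mol in electronic energy above the separated molecules at B3LYP-D3(BJ)/def2-SVP in the gas phase. The frontier orbitals of the two molecules come next. The gap from the HOMO of partner A to the LUMO of partner B at B3LYP-D3(BJ)/def2-SVP, 7.2 eV, is larger than the gap from the HOMO of partner B to the LUMO of partner A at B3LYP-D3(BJ)/def2-SVP, 4.3 eV.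

Then the path and its geometry. The path runs in one stage, and the saddle point shows a single imaginary frequency of 1166i cm-1. Of the stretching of the three forming and breaking bonds in the imaginary mode, C9-H9 makes up 78%.

Follow each bond in turn, the way you would with a ruler on the drawing. On the side of the hydrogen's new partner, the calculation has a C1-H9 distance of 1.24 Å at the transition state and a C1-H9 distance of 1.11 Å at the product end of the path. For the bond that breaks, the optimised structures show a C9-H9 distance of 1.10 Å at the reactant end of the path and a C9-H9 distance of 1.38 Å at the transition state. The forecast of 1.30 Å for C9-H9 came out 0.08 Å too short, which counts as a hit. That leaves the carbon-carbon contact, with a C9-C1 distance of 2.33 Å and a C9-C1 distance of 1.54 Å at the product end of the path. The blind forecast of 2.30 Å for C9-C1 at the transition state came out 0.03 Å too short, which counts as a hit.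

One question remains, and it needs two definitions. The bond orders are of Wiberg's kind, in the IAO basis and the charges are IAO charges, at B3LYP-D3(BJ)/def2-SVP. Charge moves between the partners: partner B has given up 0.18 e of charge at the transition state, and partner A has taken up 0.18 e of charge at the transition state. The optimised structure of the transition state has C1-H9 with a bond order of 0.58 at the transition state, C9-C1 with a bond order of 0.50 and C9-H9 with a bond order of 0.36. Beside these stands C1-O5 with a bond order of 1.25.

Finally, ask how far each bond has travelled. C1-H9 has covered 62% of the way to its product bond order, and C9-H9 has covered 62% of the way to its product bond order. C9-C1 has covered 50% of the way to its product bond order. On average the three forming and breaking bonds stand at 58% of their change in bond order. The blind forecast that the transition state would be early does not hold: the transition state is central.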